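What sits at the reacting atoms in `C/[N:6]=[C:9](\C)[O:3][C:1](=O)c1ccccc1Cl>>C[N:6]([C:9](C)=[O:3])[C:1](=O)c1ccccc1Cl`? N6 carries a methyl group and a double bond to C9. C9 carries another methyl group and a single bond to O3. O3 links C9 to C1, the carbonyl carbon of an aroyl group, and the benzene ring of that group has chlorine on the ring carbon next to the one that bears C1. Along the chain through O3 and C9, C1 stands three bonds from N6.

As drawn, from left to right, this step is a Mumm rearrangement.

Which bonds change, and between which atoms? N6-C1 forms and O3-C1 breaks: C1 passes from O3 to N6. C9-O3 rises to a double bond, and C9-N6 drops to a single bond.

What does the product hold? In `C[C:9](=[O:3])[N:6](C)[C:1](=O)c1ccccc1Cl`, N6 bears three carbons: its methyl group, C9 and C1. C9 is the carbonyl carbon of an acetyl group, with O3 as its oxygen. The product is an imide, with two acyl groups on one nitrogen.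

The geometries are those optimised in the gas phase, and a solvent model enters by single-point energies on them; all barriers rest on electronic energies from B3LYP-D3(BJ)/def2-SVP; a barrier is counted from the reactant at its lowest located minimum.

For this step a barrier of 16.0 kcal/mol in a conductor-like polarizable continuum model of acetonitrile stands beside one of 15.6 kcal/mol in the SMD (solvation model based on density) continuum model of acetonitrile: the change of model shifts the barrier by -0.4 kcal/mol.

Looking at all 155 counted steps of this class, the median of the shifts is -0.5 kcal/mol, and -0.8 kcal/mol to -0.3 kcal/mol is the span of eight in ten; this step belongs to those counted and lies within that span.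

Where a further step of this class comes in, the estimate of the barrier in the SMD model of acetonitrile is the value in the conductor-like model of acetonitrile less 0.5 kcal/mol, the margin being 0.3 kcal/mol, the span's greatest distance from the median; that margin is on the change of model alone; the margin of this class is larger than half of its median shift (0.3 kcal/mol against 0.5 kcal/mol): in eight of ten counted steps the barrier shifts the same way, by -0.8 kcal/mol at one end and -0.3 kcal/mol at the other.

For the step at hand, 16.0 kcal/mol less 0.5 kcal/mol gives 15.5 kcal/mol; in the SMD model of acetonitrile the calculation finds 15.6 kcal/mol, so that 0.1 kcal/mol lies between the two, inside the margin; with nothing taken off the gap would be 0.4 kcal/mol.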